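Take the bonds: in `CC(=O)[N-:4][N+:1](C)=[CH2:6].CCC[CH:5]=[CH2:9]>>CCC[C@@H:5]1[CH2:6][N:1](C)[N:4](C(C)=O)[CH2:9]1`, C6-C5 and N4-C9 form, and C6-N1 and C5-C9 each drop to a single bond. As drawn, from left to right, this step is a 1,3-dipolar cycloaddition of an azomethine imine to an alkene. What does the azomethine imine look like? It is `[CH2:6]=[N+:1](C)[N-:4]C(C)=O`, and you can read its reacting part as a chain of three atoms: C6, N1 and N4. C6 is a methylene end, double-bonded to N1. N1 carries the formal positive charge and a methyl group. N4 carries the formal negative charge and an acetyl group. And the alkene? It is `[CH2:9]=[CH:5]CCC`, with its double bond between C5 and C9. C9 is a methylene end, and C5 bears one hydrogen and the propyl group. What is new in the product, `CCC[C@@H:5]1[CH2:6][N:1](C)[N:4](C(C)=O)[CH2:9]1`? You now have a five-membered ring of C5, C6, N1, N4 and C9, and both formal charges are gone. C5 is now a stereocentre, drawn with one configuration. Measured from the separated molecules, the two barriers share one level, B3LYP-D3(BJ)/def2-SVP in the gas phase, which also gave geometries and harmonic frequencies; in this class two molecules meet at the saddle point. No vibration is ever at rest; what all of them keep at absolute zero is the zero-point energy, and its change enters the barrier. For this step the calculation gives 7.6 kcal/mol in electronic energy and 9.0 kcal/mol with zero-point energy: its correction is +1.4 kcal/mol. Four in five of 101 counted steps of the class show a correction from +1.2 kcal/mol to +1.7 kcal/mol, median +1.5 kcal/mol; this step's correction lies inside that range. The rule to carry over: electronic barrier plus 1.5 kcal/mol gives the barrier with zero-point energy, within 0.3 kcal/mol for at least four in five counted steps. The rule's answer for this step is 9.1 kcal/mol, the calculated barrier 9.0 kcal/mol; they part by 0.1 kcal/mol: inside the margin.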